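Start with the drawing, and read off the groups on and next to the reacting atoms: `CCC[CH2:6][OH:4].C[C@@H](Br)[CH:9]=[O:3]>>CCC[CH:6]=[O:4].C[C@@H](Br)[CH2:9][OH:3]`. The step drawn here, read from left to right, is an uncatalysed transfer of two hydrogens from an alcohol to a carbonyl group.

What do you have on the left? The alcohol `CCC[CH2:6][OH:4]` is a straight four-carbon chain ending in C6, and C6 carries the hydroxyl oxygen O4 with its hydrogen H4, plus two hydrogens, one of them named H6. Its partner `C[C@@H](Br)[CH:9]=[O:3]` is an aldehyde: C9 is doubly bonded to O3 and carries one hydrogen. Next to C9 stands a stereocentre with a bromine, a methyl group and a hydrogen.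

Which atoms change partners? H6 passes from C6 to C9: H6-C6 breaks and H6-C9 forms. H4 passes from O4 to O3: O4-H4 breaks and H4-O3 forms. And the two carbon-oxygen bonds? C6-O4 rises to a double bond, and C9-O3 drops to a single bond. On the right you find the aldehyde `CCC[CH:6]=[O:4]`, with C6 as its carbonyl carbon, and the alcohol `C[C@@H](Br)[CH2:9][OH:3]`, whose C9 carries the former H6 and whose O3 carries the former H4.

A solvent model enters by single points alone, on the geometries optimised in the gas phase; one level serves throughout, B3LYP-D3(BJ)/def2-SVP, and the energies are electronic; as its zero a barrier has the separated molecules. The barrier of this step is 18.0 kcal/mol in the gas phase, 19.3 kcal/mol in a conductor-like polarizable continuum model of toluene: a change of +1.3 kcal/mol. In the class as counted, 249 steps, the shifts centre on a median of +1.4 kcal/mol, with eight of ten inside +1.0 kcal/mol to +1.7 kcal/mol; this step, itself counted, lies within that span. For a further step that belongs to this class, the barrier in the gas phase plus 1.4 kcal/mol serves as the estimate of the one in the conductor-like model of toluene; the margin that goes with the estimate is 0.4 kcal/mol (so far does the span reach from its median); the margin tells how well the one medium's barrier can stand in for the other's, nothing on the continuum model's accuracy. This step's barrier by the rule is 18.0 kcal/mol plus 1.4 kcal/mol, which is 19.4 kcal/mol, beside 19.3 kcal/mol computed in the conductor-like model of toluene, so that 0.1 kcal/mol lies between the two, inside the margin; without the 1.4 kcal/mol of the rule the gap is 1.3 kcal/mol. B3LYP-D3(BJ)/def2-SVP puts this step's gas-phase barrier too low: on the same geometries ωB97M-V/def2-TZVP gives 25.7 kcal/mol.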